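`FC(F)(F)c1cccc([S@H+:2][SiH2-:1])c1>>FC(F)(F)c1cccc([S:2][SiH3:1])c1`

`CC(C)(C)c1cccc([S@H+:2][SiH2-:1])c1>>CC(C)(C)c1cccc([S:2][SiH3:1])c1`

Read from left to right, both reactions drawn here are of one class: each is a shift of a hydrogen from sulfur to silicon in the Lewis adduct of a silylene with a single thiol molecule, the second half of the insertion into the S-H bond, computed in the gas phase.

The single change between the two structures is one ring substituent: the trifluoromethyl member carries a trifluoromethyl group where the tert-butyl member carries a tert-butyl group. Each reactant is a benzene ring with two substituents in a meta relationship. One is the varied group, bonded to the ring through a carbon atom that bears three fluorine atoms in the trifluoromethyl member and three methyl groups in the tert-butyl member. The other is the sulfur S2, which is bonded to a ring carbon, to H2 and to the silicon Si1. S2 bears a formal positive charge; Si1 carries two further hydrogens and a formal negative charge. In both members the Si1-H2 bond forms and the S2-H2 bond breaks, in the same step. The varied group sits on neither S2 nor Si1, nor on the ring carbon next to S2: one ring carbon separates its point of attachment from the carbon that bears S2. Each product is neutral, with S2 between the ring and Si1, and Si1 bears three hydrogens, the former H2 among them. The ring and its varied group are drawn unchanged.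

One set of geometries, from the gas phase, serves both media; at 1.0 kcal/mol or less a gap counts as too close to call; all barriers here are electronic energies from one level, B3LYP-D3(BJ)/def2-SVP; either member's barrier starts from the reactant at its lowest located minimum.

In the gas phase, the trifluoromethyl member has a barrier of 11.6 kcal/mol and the tert-butyl member one of 12.9 kcal/mol; the gap is 1.3 kcal/mol, and the lower barrier is the trifluoromethyl member's.

In a conductor-like polarizable continuum model of acetonitrile one finds a barrier of 15.6 kcal/mol for the trifluoromethyl member and of 16.6 kcal/mol for the tert-butyl member; with 1.0 kcal/mol between the two, the barriers are too close to call.

Going from the gas phase to the conductor-like model of acetonitrile, the barrier of the trifluoromethyl member moves by +4.0 kcal/mol, that of the tert-butyl member by +3.7 kcal/mol; the gap between the two, counted as the tert-butyl member's barrier less the trifluoromethyl member's, changes from +1.3 kcal/mol to +1.0 kcal/mol, by 0.3 kcal/mol.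

For the 123 pairs counted in this class, which 117 reactions make up, the same change of medium moves a barrier by 4.0 kcal/mol in the median and a pair's gap by 0.5 kcal/mol, sizes without sign; eight of ten gaps move by 0.9 kcal/mol or less; taken over the 50 pairs whose gap is called in the gas phase: the same order in the conductor-like model of acetonitrile in 31, the other order in none, too close to call in 19; this pair is among those counted.

If a further pair of this class is in question, take the gap in the gas phase as the estimate of the gap in the conductor-like model of acetonitrile, usually to within 0.9 kcal/mol; against a gap's 0.5 kcal/mol, a barrier's own median move is 4.0 kcal/mol: twice as much or more; the 0.9 kcal/mol comes from the spread of the gaps' moves and says nothing of the error of the continuum model.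

Worked on this pair: a move of 0.3 kcal/mol, within the allowance of 0.9 kcal/mol; the order of the two is called in the gas phase and too close to call in the conductor-like model of acetonitrile.

How often such an estimate holds was counted on some computed cases of the class; for further cases it may hold less often.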